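`CC[C@H:9]1[CH:1]=[CH:2][O:5]1>>CC/[CH:9]=[CH:1]/[CH:2]=[O:5]`

`C[Si](C)(C)[C@H:9]1[CH:1]=[CH:2][O:5]1>>C[Si](C)(C)/[CH:9]=[CH:1]/[CH:2]=[O:5]`

Each of the two reactions drawn here, read from left to right, is a four-electron ring opening of a 2H-oxete.

Both reactions share the same reacting core. Each reactant holds a four-membered ring with one oxygen atom and one carbon-carbon double bond. The ring runs through C9, C1, C2 and O5, with the double bond between C1 and C2; C9 is the saturated ring carbon, a stereocentre bearing one hydrogen. In both reactions O5-C9 breaks, which opens the ring, and no new bond forms between atoms previously unbonded. As drawn, C2-C1 drops to a single bond, while C1-C9 and O5-C2 each rise to a double bond. The reactions differ in one group, which sits directly on C9, an atom of the breaking bond: the ethyl member carries an ethyl group there, and the trimethylsilyl member a trimethylsilyl group, attached through silicon. Each product is an open-chain unsaturated aldehyde, with C2 as the carbonyl carbon, O5 as its oxygen, and a trans double bond between C9 and C1 that bears the group at C9.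

The two barriers have one kind of zero: the reactant at its lowest located minimum; gaps of 1.0 kcal/mol or less are left uncalled; both media are asked on one set of geometries, optimised in the gas phase; electronic energy and the level B3LYP-D3(BJ)/def2-SVP hold for every barrier here.

In the gas phase, the ethyl member has a barrier of 23.3 kcal/mol and the trimethylsilyl member one of 25.4 kcal/mol: the two lie 2.1 kcal/mol apart, and the ethyl member has the lower barrier.

In a conductor-like polarizable continuum model of acetonitrile the barrier is 21.5 kcal/mol for the ethyl member and 24.1 kcal/mol for the trimethylsilyl member; the gap is 2.6 kcal/mol, and the lower barrier is the ethyl member's.

The change from the gas phase to the conductor-like model of acetonitrile moves the ethyl member's barrier by -1.8 kcal/mol and the trimethylsilyl member's by -1.3 kcal/mol; with its sign, as the trimethylsilyl member's barrier less the ethyl member's, the gap reads +2.1 kcal/mol and then +2.6 kcal/mol: a move of 0.5 kcal/mol.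

Across 368 counted pairs of 264 reactions in this class, the same change of medium moves a barrier by 1.8 kcal/mol in the median and a pair's gap by 0.4 kcal/mol, sizes without sign; eight of ten gaps move by 0.9 kcal/mol or less; of the 296 pairs whose gap is called in the gas phase, the order is kept in the conductor-like model of acetonitrile by 287, turned round by none and too close to call for 9; this pair is one of those counted.

Turning to a further pair of the class, take the gap in the gas phase as the estimate of the gap in the conductor-like model of acetonitrile, usually to within 0.9 kcal/mol; the barriers themselves move at least twice as far: 1.8 kcal/mol in the median against 0.4 kcal/mol; how true the continuum model is lies outside these numbers.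

Here the gap moves by 0.5 kcal/mol and so lies within the 0.9 kcal/mol that eight of ten keep; the pair's order holds: the ethyl member has the lower barrier in the gas phase and in the conductor-like model of acetonitrile.

How often such an estimate holds was counted on some computed cases of the class; for further cases it may hold less often.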